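`C1C[C@@H:2]([N:1]=[N+:9]=[N-:3])[C:7](C2CC2)=[CH:5]C1`

The reactant is built on a six-membered carbon ring. Three ring atoms are methylene groups. C2 carries one hydrogen and the azide group, bound through N1. Its ring neighbour C7 carries a cyclopropyl group and no hydrogen. C7 is joined by the ring's double bond to C5, which carries one hydrogen. The azide chain runs from N1 through N9, with its formal positive charge, to N3, the free end with the formal negative charge. The step under study is `C1C[C@@H:2]([N:1]=[N+:9]=[N-:3])[C:7](C2CC2)=[CH:5]C1>>C1C[CH:2]=[C:7](C2CC2)[C@@H:5]([N:3]=[N+:9]=[N-:1])C1`. As drawn, from left to right, this step is a [3,3]-sigmatropic shift of an allylic azide (Winstein rearrangement). The two sides of this step are mirror images of one molecule, which a drawing without stereo marks does not show: the step is degenerate.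

Comparing the two sides of the drawing gives the bond changes. N3-C5 forms and N1-C2 breaks. C2-C7 rises to a double bond and C7-C5 drops to a single bond. On the right-hand side, C5 carries its hydrogen and the azide group, now bound through N3, and C2 is a ring carbon with one hydrogen. The formal negative charge stands on N1, the free end there, and N9 remains the central atom of the chain. The cyclopropyl group stays on C7. C2 is a stereocentre on the left-hand side, and C5 is one on the right-hand side.

The drawing leaves the course of the path open: its height, the place of the transition state on it, and the order of the bond changes. Unless something else is named, an energy here is an electronic energy at B3LYP-D3(BJ)/def2-SVP in the gas phase, and a barrier is counted from the minimum at the reactant end of the path. Bond orders are Wiberg bond orders in the IAO basis. The path runs in one stage.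

Where does the transition state lie? The transition state lies at 49% of the stretch of the path in which the bonds change. The atoms to look at there are N3 and C5 on one side, N1 and C2 on the other. 49% into the stretch of the path in which the bonds change, the electronic energy at B3LYP-D3(BJ)/def2-SVP in the gas phase stands at 23.9 kcal/mol above the minimum at the reactant end of the path; N3-C5 is 2.19 Å long (bond order 0.31), N1-C2 is 2.17 Å long (0.32).

How high is the barrier? The calculation gives a 23.9 kcal/mol barrier in electronic energy above the minimum at the reactant end of the path at B3LYP-D3(BJ)/def2-SVP in the gas phase. Beside it stands a 26.5 kcal/mol barrier in electronic energy above the minimum at the reactant end of the path at ωB97M-V/def2-TZVP//B3LYP-D3(BJ)/def2-SVP in the gas phase.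

How far have the forming and the breaking bond come at the transition state? The two forming and breaking bonds have made 49% of their change in bond order at the transition state, on average: by that measure (under 40% early, over 60% late) it is central; where it lies on the way, in per cent of the stretch, is another measure.

Do N3-C5 and N1-C2 change together, or one after the other? Along the path N1-C2 changes before N3-C5. The bond-by-bond figures are these: N1-C2 reaches half of its change at 37% of the stretch of the path in which the bonds change, and N3-C5 reaches half of its change at 63% of that stretch.

Then the bonds to look at are again N3-C5 and N1-C2. 99% into the stretch of the path in which the bonds change, the electronic energy at B3LYP-D3(BJ)/def2-SVP in the gas phase stands at 8.2 kcal/mol above the minimum at the reactant end of the path; N3-C5 is 1.56 Å long (bond order 0.85), N1-C2 is 2.71 Å long (0.03). The point at 99% of that stretch is not the path's end: its energy stands 8.2 kcal/mol above the minimum at the product end of the path. The step has a reaction energy in electronic energy between the minima at the two ends of the path at B3LYP-D3(BJ)/def2-SVP in the gas phase that comes to 0.0 kcal/mol.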